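I start with the drawing: `COCc1ccccc1-[n:5]1[n:8][n:6][c:7](C)[n:2]1>>COCc1ccccc1[N-:5][N+:2]#[C:7]C.[N:8]#[N:6]`. I read the left side atom by atom. The ring has five atoms, four nitrogens and one carbon. N5 carries the aryl ring, and that aryl ring has a methoxymethyl group at the ortho position. C7 carries a methyl group. N2 sits between N5 and C7. N8 and N6 form the other side of the ring, with N8 on N5 and N6 on C7. Two bonds break, C7-N6 and N5-N8. N8 and N6 leave as dinitrogen. N5, N2 and C7 stay behind as an open chain. On the right, N5 has a formal negative charge and N2 a formal positive charge. C7-N2 is drawn there as a triple bond.

The step drawn here, read from left to right, is a loss of dinitrogen from a 2,5-disubstituted tetrazole to a nitrile imine.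

Now I ask how hard this is. The forecaster reasoned that the delocalized ring would need substantial reorganization before any new bond strength appears. It reasoned that the aryl group on N5 should help a little by stabilizing charge on that nitrogen. The methyl group on C7 was expected to be neutral. The forecaster judged the ortho group too remote for an electronic role. For the far end of the step, the triple bond of dinitrogen was expected to compensate for much of the lost delocalization. The forecaster reasoned that the nitrile imine is an energy-rich dipole, and it expected the step to stay uphill in electronic energy.

I need a firm footing for energies now. Unless something else is named, an energy here is an electronic energy at ωB97M-V/def2-TZVP on geometries from B3LYP-D3(BJ)/def2-SVP in the gas phase, and a barrier is counted from the reactant at its lowest located minimum.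

I begin with the bare saddle point. The calculation gives a barrier in electronic energy above the reactant at its lowest located minimum at ωB97M-V/def2-TZVP//B3LYP-D3(BJ)/def2-SVP in the gas phase that comes to 45.3 kcal/mol. For this climb, the blind forecast of 39.0 kcal/mol for the barrier in electronic energy above the reactant at its lowest located minimum at ωB97M-V/def2-TZVP//B3LYP-D3(BJ)/def2-SVP in the gas phase lies 6.3 kcal/mol under the calculated value.

I add zero-point motion and write down a barrier in electronic energy with zero-point energy above the reactant at its lowest located minimum at ωB97M-V/def2-TZVP//B3LYP-D3(BJ)/def2-SVP in the gas phase that comes to 41.7 kcal/mol. Enthalpy comes next, with a barrier in enthalpy above the reactant at its lowest located minimum at ωB97M-V/def2-TZVP//B3LYP-D3(BJ)/def2-SVP in the gas phase that comes to 42.4 kcal/mol. I move on to free energy and note a barrier in free energy (harmonic, 1 atm) above the reactant at its lowest located minimum at ωB97M-V/def2-TZVP//B3LYP-D3(BJ)/def2-SVP in the gas phase that comes to 40.6 kcal/mol. Treating the low modes after Grimme leaves me with a barrier in free energy (low modes after Grimme, 1 atm) above the reactant at its lowest located minimum at ωB97M-V/def2-TZVP//B3LYP-D3(BJ)/def2-SVP in the gas phase that comes to 40.9 kcal/mol.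

One choice remains. The standard state of a free energy for a dissolved species fixes the concentration to which every species is referred. With the molar standard state, I settle on a barrier in free energy (low modes after Grimme, 1 M) above the reactant at its lowest located minimum at ωB97M-V/def2-TZVP//B3LYP-D3(BJ)/def2-SVP in the gas phase that comes to 40.9 kcal/mol.

Where does the step lead? The path ends at a reaction energy in electronic energy between the minima at the two ends of the path at ωB97M-V/def2-TZVP//B3LYP-D3(BJ)/def2-SVP in the gas phase that comes to 18.5 kcal/mol. The geometry method gives a reaction energy in electronic energy between the minima at the two ends of the path at B3LYP-D3(BJ)/def2-SVP in the gas phase that comes to 16.2 kcal/mol. The separated molecules give a reaction energy in electronic energy between the separate, relaxed molecules of the two sides at ωB97M-V/def2-TZVP//B3LYP-D3(BJ)/def2-SVP in the gas phase that comes to 21.1 kcal/mol. The blind forecast of 20.0 kcal/mol for the reaction energy in electronic energy between the separate, relaxed molecules of the two sides at ωB97M-V/def2-TZVP//B3LYP-D3(BJ)/def2-SVP in the gas phase lies 1.1 kcal/mol under the calculated value and counts as a hit.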